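Read the reactant `C=N[CH:1]([OH:6])[CH:8]=[O:9]` as drawn. C1 is a carbon that carries four different things: the nitrogen of a methylene imine group, the hydrogen H1, the hydroxyl oxygen O6 with its hydrogen H6, and the aldehyde carbon C8. C8 in turn holds the carbonyl oxygen O9. So an alcohol carbon and an aldehyde carbon sit side by side, each with its own oxygen.

The product `C=N[C:1](=[O:6])[CH2:8][OH:9]` has the two functions swapped. C1 is now a carbonyl carbon bonded to the imine nitrogen, and C8 is a methylene carbon bearing a hydroxyl group. To get from one drawing to the other, two hydrogens have to change partners. C1-H1 breaks and C8-H1 forms, which hands a hydrogen from one carbon to its neighbour. O6-H6 breaks and O9-H6 forms, which hands the other hydrogen from oxygen to oxygen. Alongside, C1-O6 rises to a double bond and C8-O9 drops to a single bond. The reacting atoms form a ring of six atoms at the transition state.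

That leaves several questions. How stretched is each of the four bonds to hydrogen at the saddle point? Do the two hydrogen transfers stand at equal shares of their change there, or is one further along? And how high is the climb?

The saddle point and the energies are the RGD1 data set's: electronic energies at B3LYP-D3/TZVP in the gas phase, each side as the set optimised it. The set assigned the saddle point to this reaction with a trained classifier and reports no path followed from it at a DFT level. Bond orders (Wiberg, IAO basis) and IAO charges are ours, at B3LYP-D3(BJ)/def2-SVP on the set's geometries.

The optimised saddle point has C8-H1 at 1.34 Å and O9-H6 at 1.89 Å and C1-H1 at 1.56 Å and O6-H6 at 1.00 Å at the transition state. For the hydrogen between the two carbons, the bond orders say that C1-H1 has made 67% of its change in bond order, and C8-H1 has made 51% of its change in bond order. Between this pair, C1-H1 is further along than C8-H1 at the transition state.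

What about the hydrogen between the two oxygens? Here O6-H6 has made 13% of its change in bond order at the transition state, and O9-H6 has made 12% of its change in bond order. Setting the two breaking bonds side by side, the bond order of O6-H6 at the transition state, 0.74, is larger than that of C1-H1, 0.30. For the two new bonds, the bond order of O9-H6 at the transition state, 0.11, is smaller than that of C8-H1, 0.47.

How much have the two carbon-oxygen bonds changed in this picture? The calculation finds C1-O6 with a bond order of 1.20 at the transition state and C8-O9 with a bond order of 1.47.

Which side does the saddle point look like as a whole? As computed, on average the four forming and breaking bonds stand at 36% of their change in bond order, and this is an early transition state.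

Now the energies. The swap of the two hydrogens has a barrier above the reactant that comes to 40.0 kcal/mol. Comparing the two sides gives a reaction energy of -7.4 kcal/mol. The way back has a reverse barrier of 47.3 kcal/mol above the product.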